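`CCC/[C:2](=[N:8]\C)[O:6][c:4]1ccccc1>>CCC[C:2]([N:8](C)[c:4]1ccccc1)=[O:6]`

`C/[N:8]=[C:2](\c1ccco1)[O:6][c:4]1ccccc1>>C[N:8]([C:2](c1ccco1)=[O:6])[c:4]1ccccc1`

The pair shown is made of two reactions of a single class: from left to right as drawn, a Chapman rearrangement each time.

The two reactions differ in one group: the propyl member carries a propyl group on C2 where the 2-furyl member carries a 2-furyl group, a five-membered ring with one oxygen atom, bonded to C2 through the ring carbon next to that oxygen. On the left-hand side of each reaction stands an imidate: C2 is double-bonded to N8 and single-bonded to O6, N8 bears a methyl group, and O6 is bonded to C4, a carbon of a phenyl ring. On the right-hand side stands a tertiary amide: C2 is double-bonded to O6 and single-bonded to N8, and N8 bears the methyl group and the phenyl ring, attached through C4. In both members, the right-hand side has a bond that the left-hand side lacks, C4-N8, and C4-O6 is lost. As drawn, C2-N8 drops to a single bond and O6-C2 rises to a double bond. C2 lies outside C4-N8 and C4-O6, bonded to N8 and O6 at one end of each of those bonds. The changed group sits on C2 on each side: on an atom whose own bonds to N8 and O6 change, and next to both of those atoms.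

The structures of reactants and products were optimised once, at B3LYP-D3(BJ)/def2-SVP, and both levels use them; only the level changes; the reaction energies stay electronic and in the gas phase; lower means further towards the negative; at 1.0 kcal/mol or less apart, two reaction energies are too close to call; either member's reaction energy is a difference between the reactant and the product, each at its lowest located minimum: right-hand side less left-hand side.

At M06-2X/def2-TZVP, -19.3 kcal/mol is computed as the reaction energy of the propyl member, -18.2 kcal/mol as that of the 2-furyl member: the propyl member is lower in reaction energy by 1.1 kcal/mol.

Taken at ωB97M-V/def2-TZVP, the reaction energy is -20.6 kcal/mol in the propyl member's case and -19.9 kcal/mol in the 2-furyl member's; neither is named as the lower, since 0.7 kcal/mol is too close to call.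

On paper, the 2-furyl member's reaction forwards and the propyl member's backwards add up to an exchange, whose energy is the 2-furyl member's reaction energy less the propyl member's.

The propyl member's reaction energy shifts by -1.3 kcal/mol between M06-2X/def2-TZVP and ωB97M-V/def2-TZVP; the 2-furyl member's shifts by -1.7 kcal/mol; that takes the difference from +1.1 kcal/mol to +0.7 kcal/mol: a change of 0.4 kcal/mol.

In this class, where 178 pairs of 132 reactions are counted, this change of level shifts a reaction energy by 1.2 kcal/mol and the difference within a pair by 0.1 kcal/mol, median sizes; in eight pairs out of ten the difference changes by at most 0.4 kcal/mol; 67 pairs can be ranked at M06-2X/def2-TZVP, and at ωB97M-V/def2-TZVP the ranking is unchanged in 57, reversed in none and lost, as too close, in 10; this pair is part of that count.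

On a further pair from this class, the difference at M06-2X/def2-TZVP serves as the estimate at ωB97M-V/def2-TZVP, to within 0.4 kcal/mol eight times out of ten; the ranking is kept in 57 of 67 ranked pairs; the 0.1 kcal/mol of a difference compares with 1.2 kcal/mol for a reaction energy on its own: at least double; the accuracy of either level is not what these counts test.

The rule, applied to this pair, misses by 0.4 kcal/mol, within the 0.4 kcal/mol allowed; the ranking that can be given at M06-2X/def2-TZVP, with the propyl member lower, is too close to call at ωB97M-V/def2-TZVP.

How often such an estimate holds was counted on some computed cases of the class; for further cases it may hold less often.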